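The bonds to be made and broken stand in the reaction `[SiH3:9][CH2:6][CH2:1][F:8]>>[SiH3:9][F:8].[CH2:6]=[CH2:1]`: Si9-F8 forms, while Si9-C6 and C1-F8 break. As drawn, from left to right, this step is a four-centre beta-elimination of a 2-substituted ethylsilane. The reactant `[SiH3:9][CH2:6][CH2:1][F:8]` is an open chain of four heavy atoms, one silicon, two carbons and one fluorine, linked in the sequence Si9, C6, C1, F8. It carries no formal charge and contains no ring. Si9 bears three hydrogens, and its fourth bond goes to the methylene carbon C6. C6 bears two hydrogens and is bonded to Si9 and to C1. C1, the other methylene carbon, bears two hydrogens and the fluorine F8, which is bonded to nothing else. Si9 and F8, the two ends of the chain, are the atoms that have to become bonded, and as drawn the two carbons lie between them. Each of the four heavy atoms is a reacting atom, since each has a bond on the list of changes. Beyond these atoms the molecule holds only its seven hydrogens; no bond to hydrogen changes, and every hydrogen stays on the atom that bears it in the reactant. One molecule gives two. C6-C1, a single bond in the reactant, rises to a double bond, and the two carbons leave as ethene, `[CH2:6]=[CH2:1]`. Si9 now bears F8 in place of C6, in fluorosilane, `F[SiH3]`. Gas phase, electronic energies, barriers from the reactant at its lowest located minimum; the geometries come from B3LYP-D3(BJ)/def2-SVP. This step's barrier is 36.2 kcal/mol at B3LYP-D3(BJ)/def2-SVP and 33.3 kcal/mol at ωB97M-V/def2-TZVP: it moves by -2.9 kcal/mol. Among the 68 steps of its class computed alike the median move is +1.3 kcal/mol; between -2.0 kcal/mol and +3.1 kcal/mol lie eight of ten: this step lies under the lower end of that span. Add the class's median to a barrier at B3LYP-D3(BJ)/def2-SVP: in eight of ten or more of these steps the sum lay within 3.3 kcal/mol of the barrier at ωB97M-V/def2-TZVP; on a next step of the class allow for as much. For this step the sum is 37.5 kcal/mol and the barrier at ωB97M-V/def2-TZVP 33.3 kcal/mol: 4.2 kcal/mol apart, outside the allowance; without the median added the miss is 2.9 kcal/mol; this step is one of the 68 steps counted.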